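`COC(=O)[C:4]1=[C:5](C2CC2)[N:6](C)[C:2](=[O:9])[C:8]1=[O:3]>>COC(=O)[C:4](/[C:5](C1CC1)=[N:6]/C)=[C:8]=[O:3].[C-:2]#[O+:9]`

`COC(=O)[C:4]1=[C:5](C(F)(F)F)[N:6](C)[C:2](=[O:9])[C:8]1=O>>COC(=O)[C:4](/[C:5](C(F)(F)F)=[N:6]/C)=[C:8]=O.[C-:2]#[O+:9]`

Taken from left to right as drawn, the one reaction is a loss of carbon monoxide from a pyrrole-2,3-dione to an imidoylketene and so is the other.

One swap separates the two drawings: the cyclopropyl member has a cyclopropyl group on C5, and the trifluoromethyl member has a trifluoromethyl group on that same atom. Left-hand side of each reaction: one molecule, a five-membered ring of C4, C5, N6, C2 and C8. C4 and C5 share the ring's double bond, C2 carries the carbonyl oxygen O9, and C8 carries a second carbonyl oxygen. N6 has a methyl group and C4 has a methyl ester group. Right-hand side of each: two molecules, an open chain and carbon monoxide, the latter made of C2 and O9 alone. Two bonds are gone, N6-C2 and C2-C8, and with them the ring. No bond on the right joins atoms that were unconnected on the left; the right-hand side differs in bond order between atoms already joined. N6-C5 rises to a double bond. C8-C4 rises to a double bond. C4-C5 drops to a single bond. C2-O9, double on the left, is a triple bond on the right. All of this is the same for both members. Now the position of the changed group: on both sides it is bonded directly to C5, an atom in N6-C5 and C4-C5. From C5, the broken N6-C2 begins one bond away, at N6, and the broken C2-C8 begins two bonds away, at C8.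

Right-hand side less left-hand side, taken between the separate, relaxed molecules of the two sides: that is either member's reaction energy; reaction energies are ranked with their signs, the more negative being the lower, and not ranked at 1.0 kcal/mol or less apart; only the level changes; the reaction energies stay electronic and in the gas phase; at neither level is a structure relaxed again: reactants and products stand as optimised at B3LYP-D3(BJ)/def2-SVP.

At B3LYP/def2-SVP, 36.8 kcal/mol is computed as the reaction energy of the cyclopropyl member, 31.2 kcal/mol as that of the trifluoromethyl member: a difference of 5.6 kcal/mol, and the trifluoromethyl member lies lower.

The reaction energies at B3LYP-D3(BJ)/def2-SVP are 40.8 kcal/mol (the cyclopropyl member) and 35.2 kcal/mol (the trifluoromethyl member): a difference of 5.6 kcal/mol, and the trifluoromethyl member lies lower.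

On paper, the trifluoromethyl member's reaction forwards and the cyclopropyl member's backwards add up to an exchange, whose energy is the trifluoromethyl member's reaction energy less the cyclopropyl member's.

Between B3LYP/def2-SVP and B3LYP-D3(BJ)/def2-SVP the shifts in reaction energy are +4.0 kcal/mol for the cyclopropyl member, +4.0 kcal/mol for the trifluoromethyl member: the difference stays at -5.6 kcal/mol, the same to the tenth.

In this class, where 202 pairs of 139 reactions are counted, a pair's difference changes by a median of 0.1 kcal/mol, against 3.9 kcal/mol for a reaction energy alone, both as sizes; in eight pairs out of ten the change is 0.3 kcal/mol or less; for the 155 pairs that can be ranked at B3LYP/def2-SVP, the ranking at B3LYP-D3(BJ)/def2-SVP is the same in 148, reversed in none and too close to call in 7; this pair was itself counted.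

If a further pair from the class is to be judged, carry the difference at B3LYP/def2-SVP over unchanged; eight times out of ten the difference at B3LYP-D3(BJ)/def2-SVP lies within 0.3 kcal/mol of that; in 148 of the 155 ranked pairs the lower member stays the same; single reaction energies are shifted at least twice as much, 3.9 kcal/mol against 0.1 kcal/mol in the median; what is measured is the change of level, not the error of either level.

The rule holds exactly here: the difference is the same to the tenth at both settings; the ranking is the same both times: the trifluoromethyl member lies lower at B3LYP/def2-SVP and at B3LYP-D3(BJ)/def2-SVP.

How often such an estimate holds was counted on some computed cases of the class; for further cases it may hold less often.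

The reaction energies are better taken from ωB97M-V/def2-TZVP, which on the same geometries gives +30.1 kcal/mol for the cyclopropyl member and +24.4 kcal/mol for the trifluoromethyl member.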